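Question: how high is the barrier for the ring closure of `[CH2:5]=[CH:4]/[CH:1]=[CH:6]\[C:8](=[O:9])c1cccc([N+](=O)[O-])c1` to `O=[N+]([O-])c1cccc(C2=CC=CCO2)c1`, how long is the new bond at the saddle point, and where along the way does that saddle point lie?

The forecaster could see the two drawn structures, the list of bonds that change, the method and the medium. It could see no energy, no length and no bond order from the calculation. The drawings themselves say this. O9 is the carbonyl oxygen on C8, and C8 also carries the nitrophenyl ring. From C8 a chain runs through C6, C1 and C4 to the methylene end C5. In the product O9 is joined to C5, so a six-membered ring closes. C5-O9 forms. C4-C1 rises to a double bond, and so does C6-C8. C5-C4 drops to a single bond, as do C1-C6 and C8-O9.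

The forecaster reasoned that this is a closure of six electrons over the chain with oxygen as one terminus. It expected the chain to reach the needed arrangement at a small cost, given the geometry drawn at C1-C6. The forecaster thought that bringing the two termini close and freezing rotations would add to the intrinsic cost of the closure, and that the nitro-bearing aryl ketone would add a little on top. The forecaster assumed that the two sides of the reaction would lie close in energy, and it concluded that the transition state should therefore be central. For the same reason it pictured the new bond as about midway in its formation, and the length was guessed from what the forecaster thought usual for closures of this kind.

Now the calculation, geometry before energy. The optimised saddle point shows a C5-O9 distance of 1.98 Å at the transition state, against a C5-O9 distance of 1.43 Å at the product end of the path. On that distance, the blind forecast of 2.05 Å for C5-O9 at the transition state is 0.07 Å longer than the calculated value and counts as a hit.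

The next question is how far the bonds have come, and a convention is needed for it: the bond orders are of Wiberg's kind, in the IAO basis and the charges are IAO charges, at B3LYP-D3(BJ)/def2-SVP. The saddle point has C5-O9 with a bond order of 0.38 at the transition state, and C5-O9 stands at 37% of its change in bond order. Along the chain stand C5-C4 with a bond order of 1.43, C4-C1 with a bond order of 1.41 and C1-C6 with a bond order of 1.43. At the carbonyl end come C6-C8 with a bond order of 1.27 and C8-O9 with a bond order of 1.49. As to the shape of the route, the path runs in one stage. The blind forecast that the transition state would be central does not hold: this is an early transition state.

What remains is the energy. The convention is this: barriers are counted from the minimum at the reactant end of the path; unless something else is named they are given in free energy (low modes after Grimme, 1 atm), in the gas phase, at ωB97M-V/def2-TZVP//B3LYP-D3(BJ)/def2-SVP. Between reactant and pyran the computed profile has a reaction energy in free energy (low modes after Grimme, 1 atm) between the minima at the two ends of the path at ωB97M-V/def2-TZVP//B3LYP-D3(BJ)/def2-SVP in the gas phase that comes to -6.2 kcal/mol. At this level and between these minima, the closure runs further downhill than the forecaster assumed when it put the two sides close in energy. The climb to the saddle point comes out as a barrier in free energy (low modes after Grimme, 1 atm) above the minimum at the reactant end of the path at ωB97M-V/def2-TZVP//B3LYP-D3(BJ)/def2-SVP in the gas phase that comes to 17.6 kcal/mol. Set beside this value, the blind forecast of 22.0 kcal/mol for the barrier in free energy (low modes after Grimme, 1 atm) above the minimum at the reactant end of the path at ωB97M-V/def2-TZVP//B3LYP-D3(BJ)/def2-SVP in the gas phase lies 4.4 kcal/mol over the calculated value.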